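`CC(C)/[CH:2]=[S+:4]/[O-:1].C[C:8](c1ncco1)=[CH2:7]`

Reading the drawings comes before anything else. One partner is the same in all four reactions: `CC(C)/[CH:2]=[S+:4]/[O-:1]`, with an isopropyl group and a hydrogen on C2, S4 double-bonded to C2 and carrying the formal plus, and O1 on S4 carrying the formal minus. The other partner is an alkene with a bare methylene end, C7, and a second end, C8, that bears a methyl group plus the group that varies. The varying group sits directly on a reacting atom, C8, right next to C7.

For the oxazol-2-yl member the whole step is `CC(C)/[CH:2]=[S+:4]/[O-:1].C[C:8](c1ncco1)=[CH2:7]>>CC(C)[C@H:2]1[S:4][O:1][C@@:8](C)(c2ncco2)[CH2:7]1`. Two bonds form, C2-C7 and O1-C8. C7-C8 drops to a single bond, and C2-S4 drops to a single bond as well. The drawn product `CC(C)[C@@H:2]1[CH2:7][C@:8](C)(c2ncco2)[O:1][S:4]1` has a ring of five atoms: C2, S4, O1, C8 and C7. At the transition state the reacting atoms form a ring of five atoms in every member.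

Now the four groups on C8. In `[CH2:7]=[C:8](C)c1ncco1` it is the oxazol-2-yl group, a five-membered ring holding nitrogen and oxygen, joined to C8 through the carbon between those two atoms. In `C=C(C)C(F)F` and `C=C(C)C(F)(F)F` it is the difluoromethyl and the trifluoromethyl group, a single carbon bearing two or three fluorines. In `C=C(C)C1CC1` it is the cyclopropyl group, a three-membered ring of carbon. That makes two rings and two fluorinated methyl groups.

The forecaster reasoned that C8 would carry positive and radical character at the transition state. It reasoned that any group stabilising such a centre should bring the barrier down. The forecaster expected the oxazol-2-yl ring to spread charge and spin from C8 over its pi system, and it expected the lowest barrier of the four there. The forecaster expected that the cyclopropyl group would stabilise an electron-deficient C8 through its bent ring bonds, and it expected this member to come second. The difluoromethyl group should withdraw inductively with no conjugation to offer, and it should give a higher barrier. The trifluoromethyl group should do the same with three fluorines pulling on C8, and the forecaster expected the highest barrier of the set here.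

Time for energies. The level is ωB97M-V/def2-TZVP//B3LYP-D3(BJ)/def2-SVP in the gas phase and the energies are given in electronic energy, unless something else is named; a barrier is counted from the separated molecules. The blind forecast that the barriers would rise in the order the oxazol-2-yl member, the cyclopropyl member, the difluoromethyl member and the trifluoromethyl member holds as far as the calculation tells them apart: in rising order of the barrier in electronic energy above the separated molecules at ωB97M-V/def2-TZVP//B3LYP-D3(BJ)/def2-SVP in the gas phase: the oxazol-2-yl member, 13.1 kcal/mol; the cyclopropyl member, 16.3 kcal/mol, and the difluoromethyl member, 16.9 kcal/mol, about the same; the trifluoromethyl member, 18.2 kcal/mol. The spread comes to a range of 5.1 kcal/mol between the lowest and the highest value of the barrier in electronic energy above the separated molecules at ωB97M-V/def2-TZVP//B3LYP-D3(BJ)/def2-SVP in the gas phase in the series.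

What else changes from member to member? Start with the reaction energy, the full distance from the two partners to the ring. In rising order of the reaction energy in electronic energy between the separate, relaxed molecules of the two sides at ωB97M-V/def2-TZVP//B3LYP-D3(BJ)/def2-SVP in the gas phase: the cyclopropyl member, -39.0 kcal/mol; the difluoromethyl member, -37.5 kcal/mol, and the trifluoromethyl member, -37.4 kcal/mol, about the same; the oxazol-2-yl member, -33.9 kcal/mol.

Then the geometry of the transition state, one bond at a time. A note on terms for later: by bond order is meant the Wiberg bond order in the IAO basis, by charge the IAO charge, at B3LYP-D3(BJ)/def2-SVP. The transition state is early in all four members. Start with the forming bond between the two carbons: in rising order of the length of C2-C7 at the transition state: the oxazol-2-yl member, 2.09 Å; the cyclopropyl member, 2.17 Å, and the difluoromethyl member, 2.17 Å, and the trifluoromethyl member, 2.18 Å, about the same. Now the other forming bond, the one from oxygen to the alkene: in rising order of the length of O1-C8 at the transition state: the trifluoromethyl member, 2.23 Å, and the difluoromethyl member, 2.25 Å, about the same; the cyclopropyl member, 2.35 Å; the oxazol-2-yl member, 2.57 Å. At the transition state of the oxazol-2-yl member, O1-C8 is less advanced than C2-C7.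

Does the O1-C8 distance at the transition state go along with the barrier?

Among the four members, in every pair that differs in both, the lower barrier in electronic energy above the separated molecules at ωB97M-V/def2-TZVP//B3LYP-D3(BJ)/def2-SVP in the gas phase goes with the longer O1-C8 distance at the transition state; in one further pair the barrier differs though that distance does not.

Now to the charges: in rising order of the charge on C7 at the transition state: the cyclopropyl member, -0.32 e, and the difluoromethyl member, -0.30 e, and the trifluoromethyl member, -0.30 e, about the same; the oxazol-2-yl member, -0.27 e. On the oxygen end, the calculation has O1 with a charge of -0.77 e at the transition state of the oxazol-2-yl member alongside O1 with a charge of -0.74 e at the transition state of the difluoromethyl member. For the remaining two members it has O1 with a charge of -0.72 e at the transition state of the trifluoromethyl member and O1 with a charge of -0.77 e at the transition state of the cyclopropyl member.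

Does the charge on O1 at the transition state go along with the barrier?

Among the four members, in every pair that differs in both, the lower barrier in electronic energy above the separated molecules at ωB97M-V/def2-TZVP//B3LYP-D3(BJ)/def2-SVP in the gas phase goes with the more negative charge on O1 at the transition state; in two further pairs the barrier differs though that charge does not.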